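`N#CC[N:5]=[N+:3]=[N-:7].COC[C:8]#[CH:9]`

The bonds at issue, N5-C8 and N7-C9, are read from the labelled reaction `N#CC[N:5]=[N+:3]=[N-:7].COC[C:8]#[CH:9]>>COC[c:8]1[n:5](CC#N)[n:3][n:7][cH:9]1`. As drawn, from left to right, this step is a 1,3-dipolar cycloaddition of an azide to an alkyne. The azide `N#CC[N:5]=[N+:3]=[N-:7]` is a chain of three nitrogen atoms. N5 is the end that carries a substituent, a methylene group bearing a cyano group; N3, in the middle, has a formal positive charge; N7, the terminal atom, has a formal negative charge. The alkyne `COC[C:8]#[CH:9]` has its triple bond between C8 and C9. C8 is the internal carbon and bears a methoxymethyl group, and C9 is the terminal carbon and bears one hydrogen. Two bonds form, each joining an end of the azide chain to an end of the alkyne: N5-C8 and N7-C9. The drawing shows no bond breaking. C8-C9 is a triple bond and N3-N7 a double bond in the reactants; each stands as a bond of the new ring in the product. That product, `COC[c:8]1[cH:9][n:7][n:3][n:5]1CC#N`, contains a new five-membered ring of three nitrogen atoms and two carbon atoms, with N5 and C8 as neighbours. One level throughout, B3LYP-D3(BJ)/def2-SVP, gas phase, geometries and harmonic frequencies included; in this class two molecules meet at the saddle point; each barrier is taken from the separated molecules. The energy that vibrations keep at absolute zero, the zero-point energy, differs between starting point and saddle point: that difference is added to the electronic barrier. A correction of +1.0 kcal/mol leads from this step's barrier of 8.4 kcal/mol in electronic energy to 9.4 kcal/mol with zero-point energy. 177 steps counted for the class: a median correction of +0.7 kcal/mol, four in five between +0.5 kcal/mol and +0.9 kcal/mol; this step's correction lies over that range. The rule to carry over: electronic barrier plus 0.7 kcal/mol gives the barrier with zero-point energy, within 0.2 kcal/mol for at least four in five counted steps. The rule's answer for this step is 9.1 kcal/mol, the calculated barrier 9.4 kcal/mol; they part by 0.3 kcal/mol: outside the margin. On the same geometries the more reliable ωB97M-V/def2-TZVP gives this step an electronic barrier of 15.4 kcal/mol.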